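A: The forecaster could see the structures and the bonds that change, and it could see no number of the calculation. The step as drawn: `c1[c:1](cnc(C2CCN(CC2)CC(Nc2cccc(C)c2)=O)c1)[O-:9].C[CH2:2][Br:4]>>c1nc(cc[c:1]1[O:9][CH2:2]C)C1CCN(CC1)CC(Nc1cc(ccc1)C)=O.[Br-:4]`

B: What does that drawing amount to?

A: The change drawn is a substitution of halide by an aryloxide.

B: Where are the reacting atoms?

A: In the substrate, O9 sits on C1 of the pyridine ring and bears the formal negative charge. The pyridine ring also carries a piperidine ring, whose nitrogen bears an amide arm ending in a methylphenyl group. In the bromoethane, C2 is the methylene carbon and carries Br4. O9-C2 forms and C2-Br4 breaks.

B: Which way did the forecaster lean on the barrier?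

A: The forecaster pictured a backside attack at C2 in one concerted step. It reasoned that charge spread into the ring would make O9 a weaker nucleophile than an alkoxide. The methyl group on C2 was thought to add to the barrier as well. Bromide should be a good leaving group, and the forecaster concluded that an exothermic ether formation would keep the barrier in check.

B: Did the amide arm enter its thinking?

A: The forecaster judged the amide and the piperidine too remote to influence the electronics much.

B: And the two changing bonds?

A: The forecaster reasoned that an exothermic step should give a somewhat early transition state. It argued that a delocalised nucleophile would keep that structure fairly central. It expected C2-Br4 to stretch and O9-C2 to stay above its final length.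

B: Now the computed side. Where do the numbers come from?

A: The coordinates and energies were produced by the neural network potential OrbMol v2. The zero is the complex of both partners, with gas-phase free energy (1 atm, 298 K, low modes treated after Grimme), except where stated.

B: How high is the step?

A: The calculation finds a 13.8 kcal/mol barrier. The blind forecast of 15.0 kcal/mol for the barrier ended up 1.2 kcal/mol too high. The path started from a single initial conformer.

B: What does the saddle point look like?

A: The optimised structure shows an angle O9-C2-Br4 of 164° at the transition state. The charges and the Wiberg bond orders were taken from GFN2-xTB. The same structure has O9-C2 with a bond order of 0.32 in the transition state, along with C2-Br4 with a bond order of 0.53 and C1-O9 with a bond order of 1.34.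

B: Give me the lengths, the bond to bromine to begin with.

A: The reactant side has C2-Br4 at 1.98 Å at the reactant end. The saddle point shows a C2-Br4 separation of 2.41 Å at the transition state. The guess of 2.38 Å for C2-Br4 lay 0.03 Å too short.

B: And the bond to oxygen?

A: The ether product has O9-C2 measuring 1.44 Å at the path's end. The saddle point has O9-C2 of length 2.08 Å in the transition structure. The forecast of 2.02 Å for O9-C2 proved 0.06 Å too short. The potential mimics ωB97M-V/def2-TZVPD.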